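Which bonds have to be made and broken in `C[C:1]#[N+:2][C-:5](c1ccco1)[CH:3]=[CH2:4]>>C[C:1]1=[N:2][C:5](c2ccco2)=[CH:3][CH2:4]1`? One new bond has to be made, C1-C4, and the drawn bonds C1-N2, C3-C4 and C5-C3 change their order. As drawn, from left to right, this step is a 1,5-electrocyclisation of a C-vinyl nitrile ylide.

Take the reactant and read along its chain. What stands at the left end? A methyl group sits on C1, and C1 is joined by a triple bond to N2, which carries the formal positive charge. N2 is joined by a single bond to C5, which carries the formal negative charge. What else does C5 hold? It holds two carbon substituents: a furan ring, attached through the ring carbon next to its oxygen, and the vinyl group made of C3 and C4. C3 bears one hydrogen, and C4 is a methylene end with two hydrogens. The chain runs C1, N2, C5, C3, C4, and its two ends, C1 and C4, are unbonded in the reactant.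

What changes along that chain? C4 forms a new bond to C1, which joins the two ends. C3-C4 drops to a single bond. C5-C3 rises to a double bond. C1-N2 drops to a double bond. The furan ring is drawn the same on both sides.

And the product? What is new in it is a five-membered ring of C1, N2, C5, C3 and C4, drawn neutral, with both formal charges gone. C1 now bears the methyl group inside that ring's imine unit, and C4 is a ring methylene.

Both barriers are electronic energies in the gas phase, counted from the reactant at its lowest located minimum, on geometries from B3LYP-D3(BJ)/def2-SVP. 12.5 kcal/mol at B3LYP/def2-SVP, 11.6 kcal/mol at B3LYP-D3(BJ)/def2-SVP: this step's barrier moves by -0.9 kcal/mol between the two. Among the 66 steps of its class computed alike the median move is -0.8 kcal/mol; between -1.5 kcal/mol and -0.2 kcal/mol lie eight of ten: this step lies inside that span. In eight of ten or more of these steps the class's median, added to the barrier at B3LYP/def2-SVP, gave the barrier at B3LYP-D3(BJ)/def2-SVP to within 0.7 kcal/mol: on a next step of the class computed alike allow for that much. For this step the sum is 11.7 kcal/mol and the barrier at B3LYP-D3(BJ)/def2-SVP 11.6 kcal/mol: 0.1 kcal/mol apart, within the allowance; with nothing added the two barriers lie 0.9 kcal/mol apart; this step is itself among the 66 steps counted.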